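At the reactant end of the path, with no bond yet changed, there is a single molecule, `COC(=O)C1=C[C@H]2C(=O)O[C@@H]1C(C)=C2OC`. Written with labels on the reacting atoms, the step as drawn runs `COC(=O)[C:8]1=[CH:5][C@H:7]2[C:10](=O)[O:3][C@@H:11]1[C:1](C)=[C:6]2OC>>COC(=O)[c:8]1[cH:5][cH:7][c:6](OC)[c:1](C)[cH:11]1.O=[C:10]=[O:3]`. As drawn, from left to right, this step is a retro-Diels-Alder loss of carbon dioxide from the bicyclic adduct of a 2-pyrone and an alkyne.

The reactant is bicyclic, and it contains a six-membered ring of carbon atoms with two drawn double bonds. Those double bonds are C5-C8 and C6-C1. C7 and C11 are the bridgeheads, and each carries one hydrogen. A lactone link of two atoms runs between them: C7 is bonded to the carbonyl carbon C10, C10 to the ring oxygen O3, and O3 to C11. C10 also carries its carbonyl oxygen.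

Now the groups around those reacting atoms. C8 bears the methyl ester group and is bonded to C11. C1 bears a methyl group and is also bonded to C11, so that bridgehead has a substituted carbon on each side. C6 bears a methoxy group and is bonded to C7. The other ring neighbour of C7 is C5, which carries one hydrogen.

Two bonds break in this step: C7-C10 and C11-O3. Each joins a bridgehead to the lactone link. No pair of atoms that is unbonded in the reactant ends up bonded. O3-C10 rises to a double bond, and C10 leaves with its two oxygens as `O=C=O`. The six ring carbons C8, C5, C7, C6, C1 and C11 stay joined in the same order and become the benzene ring of `COC(=O)[c:8]1[cH:5][cH:7][c:6](OC)[c:1](C)[cH:11]1`. C7-C5, C7-C6, C8-C11 and C11-C1 gain double-bond character. Each former bridgehead keeps its hydrogen. The ester, methyl and methoxy groups stay on C8, C1 and C6, which places the ester and the methoxy group opposite each other on the ring, with the methyl group beside the methoxy group.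

How far a bond has come means the share that it has made of its change in Wiberg bond order between the path's two ends; energies are electronic, at B3LYP-D3(BJ)/def2-SVP, in the gas phase, counted from the minimum at the reactant end of the path. 10.9 kcal/mol up to the saddle point, -55.4 kcal/mol from end to end of the path. The saddle point in numbers: C7-C10 1.70 Å (bond order 0.70) and C11-O3 1.91 Å (bond order 0.46). The 372 steps of its class, computed alike, have a median of 39% for how far the two breaking bonds have come at the saddle point, and eight of ten lie between 36% and 41%; here it is 34% on the mean: this step lies under the lower end of that span. Up to a reaction energy of -53.4 kcal/mol, their median, these steps make up the more downhill half, with saddle points at a median of 39%; the other half at 39%: within a point of each other: in this class the two halves do not part; this step is of the more downhill half. Three classes, computed alike and ordered by their median reaction energies, each with that median and, behind it, the median of how far the bonds have come at its saddle points: this step's class, 372 steps: -53.4 kcal/mol, 39%; a 1,3-dipolar cycloaddition of a diazo compound to a nitrile, 61 steps: -9.4 kcal/mol, 33%; a four-electron ring opening of a 1-azetine, 354 steps: -6.3 kcal/mol, 47%. In 0 of every 100 steps of this step's class the bond that stands in C7-C10's place is further along at the saddle point than the one in C11-O3's, in 83 the other way round; in 17 the two are level or no call can be made; in this step C11-O3 is the further along. On a next step of this step's class allow for 3 points to either side of the class's median: eight of ten or more of its steps lie within that.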